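`c1ccc([C:4]#[N+:2][CH2-:1])cc1.Fc1ccc([C:7]#[CH:3])cc1`

As drawn, a phenyl ring sits on C4 of `c1ccc([C:4]#[N+:2][CH2-:1])cc1`, and C4 is triply bonded to N2, which has a formal positive charge. N2 in turn carries C1, a methylene end with a formal negative charge. In `Fc1ccc([C:7]#[CH:3])cc1`, C7 bears a para-fluorophenyl ring, C3 bears one hydrogen, and a triple bond joins the two carbons. The whole step reads `c1ccc([C:4]#[N+:2][CH2-:1])cc1.Fc1ccc([C:7]#[CH:3])cc1>>Fc1ccc([C:7]2=[CH:3][CH2:1][N:2]=[C:4]2c2ccccc2)cc1`. As drawn, from left to right, this step is a 1,3-dipolar cycloaddition of a nitrile ylide to an alkyne.

The product, `Fc1ccc([C:7]2=[CH:3][CH2:1][N:2]=[C:4]2c2ccccc2)cc1`, is one molecule with a five-membered ring made up of C7, C3, C1, N2 and C4, and N2 is the one heteroatom in that ring. Two new bonds stand in it. C4-C7 forms between the carbon bearing the phenyl ring and the carbon bearing the para-fluorophenyl ring, and C1-C3 forms between the methylene carbon and the carbon bearing one hydrogen. The two aryl-bearing carbons are neighbours in the ring, as are the two hydrogen-bearing carbons. No pair of atoms bonded on the left is parted on the right. What is gone is multiple bonding: C7-C3, triple in the alkyne, is drawn double in the product, and the carbon-nitrogen triple bond of the ylide is drawn double there as well. The formal charges of the ylide are gone too, and the product is drawn neutral.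

All energies are electronic energies in the gas phase; both levels are run on one set of geometries, from B3LYP-D3(BJ)/def2-SVP; by reaction energy is meant the difference between the separate, relaxed molecules of the two sides. The reaction energy of this step is -91.0 kcal/mol at B3LYP-D3(BJ)/def2-SVP, -95.0 kcal/mol at ωB97M-V/def2-TZVP, a shift of -4.0 kcal/mol. Within the class, over 296 counted steps, shifts run from -4.5 kcal/mol to -2.2 kcal/mol in eight cases of ten, with a median of -2.9 kcal/mol; this step is among those counted and lies inside that span. For a further step of this class, its reaction energy at B3LYP-D3(BJ)/def2-SVP less 2.9 kcal/mol stands for the one at ωB97M-V/def2-TZVP, usually to within 1.6 kcal/mol, as far as that span reaches from the median; the margin is on the shift between the two levels alone, not on how accurate either level is. Worked on this step, -91.0 kcal/mol less 2.9 kcal/mol makes -93.9 kcal/mol; the calculation at ωB97M-V/def2-TZVP has -95.0 kcal/mol; the difference, 1.1 kcal/mol, is inside the margin.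

How often such an estimate holds was counted on some computed cases of the class; for further cases it may hold less often.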